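Start with me at the reactant end, where every bond is still as drawn. You have two molecules side by side: `C[C:1](O)=[O:3]` and `CN[CH2:5][OH:7]`. Look at what each one carries. In the acid, C1 is doubly bonded to O3. In its partner, C5 holds the hydrogen H5 and the oxygen O7, and O7 holds the hydrogen H7.

Now look at the products, `CN[CH:5]=[O:7]` and `C[CH:1](O)[OH:3]`. What has moved? Two hydrogens, and both have gone the same way across. H5-C5 breaks and C1-H5 forms. H7-O7 breaks and O3-H7 forms. C5-O7 rises to a double bond, and C1-O3 drops to a single bond. Count the atoms involved: C1, O3, H7, O7, C5, H5. That is a ring of six atoms at the transition state.

Three questions are open. Do the two hydrogens cross in one go, or one and then the other? Where on the path does the transition state lie? How high is the climb?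

Two conventions are needed for the walk. One is about bonds: the bond orders are of Wiberg's kind, in the IAO basis. The other is about energies: energies are given in electronic energy at B3LYP-D3(BJ)/def2-SVP in the gas phase, unless something else is named, and a barrier is counted from the complex of the two partners.

Take a point on the reactant side of the path and watch both hydrogens, each with the atom it leaves and the atom it heads for. The calculation gives this for the molecule: at 25% of the stretch of the path in which the bonds change the electronic energy at B3LYP-D3(BJ)/def2-SVP in the gas phase is 28.5 kcal/mol above the complex of the two partners, with C1-H5 at 1.73 Å (bond order 0.10), O3-H7 at 1.53 Å (0.15), H5-C5 at 1.14 Å (0.82), H7-O7 at 0.97 Å (0.72).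

Where is the top? According to the calculation, the transition state lies at 40% of the stretch of the path in which the bonds change. And how many stages are there? In the calculation, the path has a single stage.

Now to the question of the two hydrogens. For the bonds being made, the calculation finds that along the path C1-H5 and O3-H7 change together. For the bonds being given up, it finds that along the path H5-C5 and H7-O7 change together.

How high is the top? For the path we are walking, the calculation gives a barrier of 41.1 kcal/mol in electronic energy above the complex of the two partners at B3LYP-D3(BJ)/def2-SVP in the gas phase. Energies on the same geometries at a second level give a barrier of 45.5 kcal/mol in electronic energy above the complex of the two partners at ωB97M-V/def2-TZVP//B3LYP-D3(BJ)/def2-SVP in the gas phase.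

Go on to the product end. Look again at the same four bonds, and ask where H5 and H7 now sit and what the energy is. The calculation finds that at 99% of the stretch of the path in which the bonds change the electronic energy at B3LYP-D3(BJ)/def2-SVP in the gas phase is 12.1 kcal/mol above the complex of the two partners, with C1-H5 at 1.11 Å (bond order 0.91), O3-H7 at 0.98 Å (0.79), H5-C5 at 2.17 Å (0.02), H7-O7 at 1.81 Å (0.08).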